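Two bonds have to be made in `C/[N:6]=[N+:1](\C)[N-:3]C(=O)C(F)(F)F.CO/[CH:8]=[CH:4]/C>>CO[C@H:8]1[N:3](C(=O)C(F)(F)F)[N:1](C)[N:6](C)[C@@H:4]1C`: N6-C4 and N3-C8. As drawn, from left to right, this step is a 1,3-dipolar cycloaddition of an azimine to an alkene.

One partner, the azimine, is an open chain of three nitrogens, N6, N1 and N3. N6 carries a methyl group and is drawn with a double bond to N1. N1, the middle nitrogen, carries a methyl group of its own and the formal positive charge. N3 carries the formal negative charge and a trifluoroacetyl group, bound through the carbonyl carbon, with the trifluoromethyl group on the far side of that carbon. The other partner is a small alkene with one hydrogen on each alkene carbon. C8 also bears a methoxy group through its oxygen, and C4 also bears a methyl group; these two groups are drawn on opposite sides of the double bond.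

In the same step N6-N1 drops to a single bond and C4-C8 drops to a single bond. The formal charges on N1 and N3 are gone in the product, where C8, N3, N1, N6 and C4 make up a five-membered ring. C8 now holds both the methoxy oxygen and the acylated nitrogen N3, and N6 sits on the carbon with the methyl group. C8 and C4 are both stereocentres in the product as drawn.

One level serves throughout, B3LYP-D3(BJ)/def2-SVP, and the energies are electronic; every barrier is taken from the separated molecules; nothing was optimised in a solvent model: the gas-phase geometries are kept, and the energy in such a model is computed on them as they are. The path computed for this step runs through the endo saddle point. Endo and exo go by the alkene's methyl group here, and not by its ether group. This step's barrier stands at 6.2 kcal/mol in the gas phase and at 10.3 kcal/mol in a conductor-like polarizable continuum model of acetonitrile, and the shift is +4.1 kcal/mol. With 203 steps of this class counted, the shift of the barrier has +4.1 kcal/mol as its median and +1.7 kcal/mol to +6.3 kcal/mol as the span of eight in ten; this step, itself counted, lies within that span. Where a further step of this class comes in, add 4.1 kcal/mol to the value in the gas phase, and the result estimates that step's barrier in the conductor-like model of acetonitrile, the margin being 2.4 kcal/mol, the farthest that the span runs from its median; the margin speaks of the shift alone and leaves open whether the continuum model is right; at 2.4 kcal/mol the margin is over half of the median's 4.1 kcal/mol: the rule says which way the barrier shifts rather than how far. For the step at hand, 6.2 kcal/mol plus 4.1 kcal/mol gives 10.3 kcal/mol, the very value computed in the conductor-like model of acetonitrile, to the tenth; the barrier in the gas phase, left as it is, lies 4.1 kcal/mol from the value computed in the conductor-like model of acetonitrile. With the geometries unchanged, a better level, ωB97M-V/def2-TZVP, gives this step a gas-phase barrier of 15.0 kcal/mol.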